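Here is the problem as it is set. Take the step `C[c:9]1n[cH:8][c:4](=O)[nH][n:3]1>>C[C:9]1([N:3]2N[C:4]2=O)N=[CH:8]1`, in which one molecule rearranges into one molecule. How high is the barrier, and how long are C9-C8, C4-N3 and C4-C8 at the transition state? The convention for the answer is this: unless something else is named, an energy here is an electronic energy at B3LYP-D3/TZVP in the gas phase, and a barrier is counted from the reactant as the data set optimised it on its own. The energies are the RGD1 data set's own, at B3LYP-D3/TZVP; the set assigned the saddle point to this reaction with a trained classifier and reports no path followed from it at a DFT level; bond orders and charges are ours, at B3LYP-D3(BJ)/def2-SVP on the data set's geometries.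

Now look at the structures with me. The reactant `C[c:9]1n[cH:8][c:4](=O)[nH][n:3]1` is a six-membered ring with a methyl group on C9, a carbonyl group at C4 and three ring nitrogens, one of which is N3. The product `C[C:9]1([N:3]2N[C:4]2=O)[CH:8]=N1` holds two three-membered rings, joined through C9 and N3. Which bonds have to change? C4-C8 breaks, which opens the six-membered ring. C9-C8 forms, which gives the small ring that carries the methyl group. C4-N3 forms, which gives the small ring that holds the carbonyl carbon. The four reacting atoms C9, C8, C4 and N3 make up a ring of four atoms at the saddle point.

What would you expect from the drawings alone? The forecaster reasoned that the delocalised stabilisation of the six-membered ring would be given up. It reasoned that two tight three-membered rings would have to be paid for, and that the carbonyl carbon would sit in a ring where its amide stabilisation should be switched off. The forecaster concluded that the barrier should stand above those of ordinary organic reactions. For the geometry, the forecaster pictured the bond being cut as stretched beyond a normal single bond. It thought that the new bond from the carbonyl carbon to nitrogen would still be long at that point.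

How high is the climb? The calculation gives a barrier of 133.8 kcal/mol in electronic energy at B3LYP-D3/TZVP in the gas phase (above the reactant as the data set optimised it on its own). On that number, the blind forecast of 85.0 kcal/mol for the barrier in electronic energy at B3LYP-D3/TZVP in the gas phase (above the reactant as the data set optimised it on its own) came out 48.8 kcal/mol too low. What does the product side look like? The calculation gives a reaction energy of 83.4 kcal/mol in electronic energy at B3LYP-D3/TZVP in the gas phase (between the molecules of the two sides, each as the data set optimised it on its own). For the way back it gives a reverse barrier of 50.4 kcal/mol in electronic energy at B3LYP-D3/TZVP in the gas phase (above the product as the data set optimised it on its own).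

Now the geometry. The saddle point of the calculation shows lengths of 1.74 Å for C9-C8 and 1.56 Å for C4-N3 and 2.07 Å for C4-C8 at the transition state. On the bond that breaks, the forecast of 2.05 Å for C4-C8 came out 0.02 Å too short, which counts as a hit. On the new bond to nitrogen, the forecast of 2.00 Å for C4-N3 came out 0.44 Å too long.

How far has each bond come at the saddle point? You need a definition before you can ask: by bond order is meant the Wiberg bond order in the IAO basis, by charge the IAO charge, at B3LYP-D3(BJ)/def2-SVP on the data set's geometries. On the two bonds at the carbonyl carbon: C4-C8 has made 68% of its change in bond order at the transition state, and C4-N3 has made 64% of its change in bond order. On the carbon-carbon closure, C9-C8 has made 47% of its change in bond order. Between the two forming bonds, C4-N3 is further along than C9-C8 at the transition state, because the bond order of C4-N3 at the transition state, 0.65, is larger than that of C9-C8, 0.46. Where does that place the saddle point as a whole? The calculation says that the transition state is central, with a synchronicity of 0.89 at the transition state.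

The answer: a barrier of 133.8 kcal/mol in electronic energy at B3LYP-D3/TZVP in the gas phase (above the reactant as the data set optimised it on its own); C9-C8 at 1.74 Å and C4-N3 at 1.56 Å and C4-C8 at 2.07 Å at the transition state.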